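A forecaster looking at this step could see the structures, the bonds that change, the level, the medium and what was asked, but no number of the calculation. The step as drawn is `C(CCc1ccccc1)O[c:7]1[cH:6][c:1]2c(cc1O)CCO2.[CH3:9]>>C1CO[C:1]2[C@H:6]([C:7](=C(C=C12)O)OCCCc1ccccc1)[CH3:9]`. The drawing shows an attack of a small carbon radical on a carbon of a six-membered aromatic ring. C6 carries a hydrogen and lies between C1 and C7. C1 bears the oxygen of the fused ring, and C7 bears the oxygen of the side chain that ends in a phenyl group. C6-C9 is the one bond drawn as forming, and no bond is drawn as breaking.

The forecaster reasoned that the ring should lose its aromatic stabilisation. It expected the new sigma bond and the spreading of the odd electron over C1, C7 and the ring carbon para to C6 to repay part of that loss. The forecaster judged the methyl radical to be nearly neutral in polarity, so it expected the ring to neither help nor hinder the attack much. The lone pairs of the oxygens on C1 and C7 should lend the developing radical some stabilisation, and the forecaster thought this would ease the barrier slightly against plain benzene. The hydroxyl group should matter little. The forecaster reasoned from an enthalpic barrier plus the translational and rotational entropy that two separate species should cost when brought together. The forecaster judged the step exothermic with a clear early barrier, so it expected a reactant-like transition state. It expected the forming C6-C9 bond to remain long there.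

In what comes next, gas-phase free energy (1 atm, 298 K, Grimme's treatment of low modes) is meant, counted from the separate molecules. Behind both geometries and energies stands a neural network potential named OrbMol v2. The calculation yields a barrier of 19.5 kcal/mol; the blind guess of 17.5 kcal/mol for the barrier lay 2.0 kcal/mol too low. The step as a whole comes with a -3.6 kcal/mol reaction energy between the separate, relaxed molecules of the two sides. The barrier rests on one starting conformer.

The geometry can be read at the ring bonds around C6, which open with C1-C6 of length 1.38 Å in the path's first minimum and a C6-C7 distance of 1.39 Å in the path's first minimum. The same two bonds show C1-C6 of length 1.41 Å in the transition structure and a C6-C7 distance of 1.42 Å at the saddle point. They then stand at a C1-C6 distance of 1.48 Å at the path's product end and a C6-C7 distance of 1.50 Å at the end of the path. The new bond measures a C6-C9 distance of 1.54 Å at the path's product end. That same bond shows C6-C9 at 2.17 Å at the saddle; the forecast of 2.30 Å for C6-C9 turned out 0.13 Å too long. The potential was built to copy ωB97M-V/def2-TZVPD. A correction fitted to DFT on similar steps raised the energy of the separated reactants by four tenths of a kcal/mol.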